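I start with what is drawn. The reactant is `O=CCCC=O`, and with labels it reads `O=[CH:8]C[CH2:6][CH:7]=[O:3]`. It is a chain of four carbons with an aldehyde group at each end. C8 is one aldehyde carbon. It carries H8, its own oxygen and a methylene group. That methylene group links C8 to C6. C6 carries H6 and sits next to C7, the other aldehyde carbon, whose oxygen is O3.

Now the products: `[H][H]` and `O=[C:8]1C[CH:6]=[CH:7][O:3]1`. I go through the bonds one by one. C8-H8 breaks. C6-H6 breaks. The two freed hydrogens join, so H6-H8 forms. O3-C8 forms, and that closes a ring of five atoms in the product, with the carbonyl group on C8 kept outside the ring. O3-C7 drops to a single bond. C7-C6 rises to a double bond. I count six bonds that change.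

I trace the reacting atoms round: H8, C8, O3, C7, C6, H6 and back to H8. At the saddle point these atoms form a ring of six.

How high is the barrier for this step? How much does the number move when the level changes on the same set of optimised structures? I fix the convention before any energy: the level is B3LYP-D3(BJ)/def2-SVP in the gas phase and the energies are given in electronic energy, unless something else is named; a barrier is counted from the minimum at the reactant end of the path.

I take the geometry's own level as my reference. The calculation gives a barrier of 60.6 kcal/mol in electronic energy above the minimum at the reactant end of the path at B3LYP-D3(BJ)/def2-SVP in the gas phase. For the two ends of the path it gives a reaction energy of 13.7 kcal/mol in electronic energy between the minima at the two ends of the path at B3LYP-D3(BJ)/def2-SVP in the gas phase.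

Next I keep the functional and the basis set and leave out the correction term. The calculation then gives a barrier of 62.6 kcal/mol in electronic energy above the minimum at the reactant end of the path at B3LYP/def2-SVP//B3LYP-D3(BJ)/def2-SVP in the gas phase. Against my reference, going from B3LYP-D3(BJ)/def2-SVP to B3LYP/def2-SVP//B3LYP-D3(BJ)/def2-SVP, in electronic energy in the gas phase, raises the barrier, counted from the minimum at the reactant end of the path, by 2.0 kcal/mol. The reaction energy comes out as a reaction energy of 13.6 kcal/mol in electronic energy between the minima at the two ends of the path at B3LYP/def2-SVP//B3LYP-D3(BJ)/def2-SVP in the gas phase.

Now another functional with another basis set. Here the calculation gives a barrier of 67.3 kcal/mol in electronic energy above the minimum at the reactant end of the path at M06-2X/def2-TZVP//B3LYP-D3(BJ)/def2-SVP in the gas phase. Against my reference, going from B3LYP-D3(BJ)/def2-SVP to M06-2X/def2-TZVP//B3LYP-D3(BJ)/def2-SVP, in electronic energy in the gas phase, raises the barrier, counted from the minimum at the reactant end of the path, by 6.6 kcal/mol. Beside it stands a reaction energy of 10.6 kcal/mol in electronic energy between the minima at the two ends of the path at M06-2X/def2-TZVP//B3LYP-D3(BJ)/def2-SVP in the gas phase.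

One functional is left, with that same basis set. For the two ends of the path the calculation gives a reaction energy of 11.9 kcal/mol in electronic energy between the minima at the two ends of the path at ωB97M-V/def2-TZVP//B3LYP-D3(BJ)/def2-SVP in the gas phase. For the climb it gives a barrier of 65.6 kcal/mol in electronic energy above the minimum at the reactant end of the path at ωB97M-V/def2-TZVP//B3LYP-D3(BJ)/def2-SVP in the gas phase. Against my reference, going from B3LYP-D3(BJ)/def2-SVP to ωB97M-V/def2-TZVP//B3LYP-D3(BJ)/def2-SVP, in electronic energy in the gas phase, raises the barrier, counted from the minimum at the reactant end of the path, by 4.9 kcal/mol.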